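What happens to the bonds in `COC(OC)[C:8]#[N+:3][CH-:6]/[C:2](C)=[N:1]/C>>COC(OC)[c:8]1[n:1](C)[c:2](C)[cH:6][n:3]1`, and what is the barrier of this step?

The one bond to be made is C8-N1, and no bond breaks outright. The bonds C8-N3, C6-C2 and C2-N1 stay in place and change their order. As drawn, from left to right, this step is a ring closure of a C-imidoyl nitrile ylide to an imidazole.

Let us walk along the reactant. It is an open chain of five atoms, running C8, N3, C6, C2, N1. C8 stands at one end, triple-bonded to N3, and it carries one substituent: a carbon with one hydrogen and two methoxy groups. N3 bears the formal positive charge and has two neighbours, C8 and C6. C6 bears the formal negative charge and one hydrogen. The two formal charges cancel, and the molecule is neutral overall. C2 carries a methyl group and is double-bonded to N1. N1 stands at the other end of the chain and carries a methyl group of its own.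

C8 and N1 are the two ends of the chain, so the new C8-N1 bond closes a five-membered ring. The formal charges are gone in the imidazole. Drawn with alternating bonds, its ring has a double bond at C8-N3; C6-C2 gains double-bond character and C2-N1 drops to a single bond. N1 now bears its methyl group and two ring bonds, and N3 carries its two ring neighbours. C8 bears the carbon with the two methoxy groups.

Both barriers are electronic energies in the gas phase, counted from the reactant at its lowest located minimum, on geometries from B3LYP-D3(BJ)/def2-SVP. From B3LYP-D3(BJ)/def2-SVP to ωB97M-V/def2-TZVP this step's barrier goes from 3.6 kcal/mol to 2.9 kcal/mol: by -0.7 kcal/mol. Its class, 42 steps computed alike, has a median of -0.5 kcal/mol for that change, with eight of ten from -0.9 kcal/mol to +1.0 kcal/mol: this step lies inside that span. A small median move, -0.5 kcal/mol: what counts on a next step of this class computed alike is the allowance, 1.5 kcal/mol around the barrier at B3LYP-D3(BJ)/def2-SVP with the median added: it held in eight of ten or more of these steps. This step's own sum, 3.1 kcal/mol, misses its barrier at ωB97M-V/def2-TZVP by 0.2 kcal/mol: within the allowance; without the median added the miss is 0.7 kcal/mol; this step is itself among the 42 steps counted.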